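`CC(C)(c1ncco1)[C:3]#[CH:6].C[S:4][OH:2]>>CC(C)(c1ncco1)/[CH:3]=[CH:6]/[S@@:4](C)=[O:2]`

`CCC(=O)C(C)(C)[C:3]#[CH:6].C[S:4][OH:2]>>CCC(=O)C(C)(C)/[CH:3]=[CH:6]/[S@:4](C)=[O:2]`

The two reactions drawn here belong to one class: read from left to right, each is a syn addition of a sulfenic acid to an alkyne over five centres, giving the vinyl sulfoxide.

The single change between the two structures is one group: an oxazol-2-yl ring in the oxazol-2-yl member, a propanoyl group in the propanoyl member. The oxazole is a five-membered ring with one oxygen and one nitrogen, bound through the carbon that lies between them. The propanoyl group is a ketone carbonyl bearing an ethyl group, bound through the carbonyl carbon. In each member this group stands on a quaternary carbon that also bears two methyl groups and the alkyne. That quaternary carbon is bonded to C3. The changed group stands one carbon away from C3, on no reacting atom but on a neighbour of one. C6 is the terminal alkyne carbon and carries a hydrogen. The partner in both reactions is methanesulfenic acid, in which S4 bears a methyl group and O2, and O2 bears H2. In both reactions, C3-H2 and C6-S4 form and O2-H2 breaks. C3-C6, a triple bond in the alkyne, is a double bond in the product, and S4-O2 goes from a single to a double bond. The products are vinyl sulfoxides: S4 keeps its methyl group and its oxygen, and stands trans to the quaternary carbon across C3-C6.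

A barrier means, for both members, the height above the separated molecules; both kinds of energy rest on the geometries computed at B3LYP-D3(BJ)/def2-SVP, and the harmonic frequencies are computed there too; the numbers compared are barriers at B3LYP-D3(BJ)/def2-SVP in the gas phase; gaps of 1.0 kcal/mol or less are left uncalled; a free energy here means 298.15 K and an ideal gas at 1 atm for every molecule; at the saddle point the two molecules move as one: of two molecules' translation and rotation only one molecule's is left, and the free energy counts that loss where the electronic energy does not.

The oxazol-2-yl member's barrier stands at 8.0 kcal/mol and the propanoyl member's at 8.6 kcal/mol in electronic energy; at 0.6 kcal/mol apart the two are too close to call.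

In free energy, the oxazol-2-yl member has a barrier of 18.6 kcal/mol and the propanoyl member one of 19.7 kcal/mol, a gap of 1.1 kcal/mol with the oxazol-2-yl member as the lower.

Going from electronic energy to free energy, the barrier of the oxazol-2-yl member moves by +10.6 kcal/mol, that of the propanoyl member by +11.1 kcal/mol; taken as the propanoyl member's barrier less the oxazol-2-yl member's, the gap is +0.6 kcal/mol in electronic energy and +1.1 kcal/mol in free energy, a move of 0.5 kcal/mol.

Taking the counted pairs of the class together, 274 pairs of 197 reactions, barriers move by 10.3 kcal/mol in the median, gaps by 0.3 kcal/mol, each taken without its sign; in eight of ten pairs the gap moves by 0.7 kcal/mol at most; taken over the 119 pairs whose gap is called in electronic energy: the same order in free energy in 101, the other order in none, too close to call in 18; this pair is among those counted.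

As for a further pair of this class, take the gap in electronic energy as the estimate of the gap in free energy, usually to within 0.7 kcal/mol; the barriers themselves move at least twice as far: 10.3 kcal/mol in the median against 0.3 kcal/mol; these numbers are on the change of the kind of energy alone, not on how true the harmonic treatment is.

Here the gap moves by 0.5 kcal/mol, which is within the allowance of 0.7 kcal/mol; too close to call in electronic energy, the pair's order is called in free energy: the oxazol-2-yl member has the lower barrier.

How often such an estimate holds was counted on some computed cases of the class; for further cases it may hold less often.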